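Question: for the addition of ethene to the acetamido-substituted furan, what does "the barrier" amount to, and how does the figure depend on the level at which the same saddle point is evaluated?

Answer. The step is `CC(=O)N[c:8]1o[cH:7][cH:2][cH:5]1.[CH2:6]=[CH2:3]>>CC(=O)N[C@@:8]12O[C@@H:7]([CH:2]=[CH:5]1)[CH2:3][CH2:6]2`. In `CC(=O)N[c:8]1o[cH:7][cH:2][cH:5]1` the five-membered ring holds one oxygen atom, and the two carbon atoms next to that oxygen are C8 and C7. C8 carries the nitrogen atom of the acetamide group; C7 carries a hydrogen atom, as do the two inner ring carbons C5 and C2. The partner `[CH2:6]=[CH2:3]` has two methylene ends, C6 and C3, and no further group. Going to `CC(=O)N[C@@:8]12O[C@@H:7]([CH:2]=[CH:5]1)[CH2:3][CH2:6]2`, two bonds form: C8-C6 is a new bond, and C7-C3 is a new bond. Within the former furan, C8-C5 drops to a single bond, C2-C7 drops to a single bond, and C5-C2 rises to a double bond. In the ethene unit, C6-C3 drops to a single bond. At the transition state the reacting atoms form a ring of six atoms. The ring oxygen stays bonded to C8 and C7 and ends as the bridge of the bicyclic product.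

How high is the climb to this saddle point? Which numbers appear when the same geometries are evaluated at other levels?

A convention comes before any number: unless something else is named, an energy here is an electronic energy at ωB97M-V/def2-TZVP on geometries from B3LYP-D3(BJ)/def2-SVP in the gas phase, and a barrier is counted from the separated molecules. Under that convention the saddle point lies at a barrier of 22.5 kcal/mol in electronic energy above the separated molecules at ωB97M-V/def2-TZVP//B3LYP-D3(BJ)/def2-SVP in the gas phase.

Now the geometries are kept and only the level is exchanged. Side by side, the barrier in electronic energy above the separated molecules in the gas phase, always with the saddle point and the minima on both sides as optimised at B3LYP-D3(BJ)/def2-SVP, comes to 19.3 kcal/mol at B3LYP-D3(BJ)/def2-SVP, 18.5 kcal/mol at B3LYP-D3(BJ)/6-31G(d), 18.0 kcal/mol at PBE0-D3(BJ)/def2-TZVP, 21.2 kcal/mol at ωB97X-D/def2-SVP and 22.5 kcal/mol at ωB97M-V/def2-TZVP.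

Each level can also be set against the one that supplied the geometries. For the change of basis set alone, going from B3LYP-D3(BJ)/def2-SVP to B3LYP-D3(BJ)/6-31G(d)//B3LYP-D3(BJ)/def2-SVP, in electronic energy in the gas phase, moves the barrier, counted from the separated molecules, by 0.8 kcal/mol, which counts as about the same. For the second functional, going from B3LYP-D3(BJ)/def2-SVP to PBE0-D3(BJ)/def2-TZVP//B3LYP-D3(BJ)/def2-SVP, in electronic energy in the gas phase, lowers the barrier, counted from the separated molecules, by 1.3 kcal/mol. For the third, going from B3LYP-D3(BJ)/def2-SVP to ωB97X-D/def2-SVP//B3LYP-D3(BJ)/def2-SVP, in electronic energy in the gas phase, raises the barrier, counted from the separated molecules, by 1.9 kcal/mol.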